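`C[O:7][C:9][CH2:6]c1ncco1`

H6-C9 has to be made and H6-C6 has to be broken in `C[O:7][C:9][CH2:6]c1ncco1>>C[O:7]/[CH:9]=[CH:6]\c1ncco1`. As drawn, from left to right, this step is a 1,2-shift of hydrogen in a singlet carbene.

What do you have in the reactant? Start at C9, the carbene carbon. As drawn, it has two neighbours and bears no hydrogen: O7, the oxygen of a methoxy group, and C6. Now move one atom along. C6 is a methylene carbon with two hydrogens, H6 and another that stays where it is, and its remaining bond goes to a five-membered ring. Which ring is it? It is an oxazole, with one ring oxygen, one ring nitrogen and three ring carbons, and C6 hangs on the ring carbon that lies between the oxygen and the nitrogen.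

So where does H6 go? It leaves C6 and lands on C9, its direct neighbour. What becomes of the link between those two carbons? C6-C9 rises to a double bond. O7-C9 is drawn as a single bond on both sides of the arrow. The methyl group on O7 and the oxazole ring are drawn the same on both sides as well. Does the count of atoms change? No: reactant and product are neutral isomers, and neither carries a formal charge.

The product is a vinyl ether. In it, C9 bears the former H6 and O7, C6 bears one hydrogen and the oxazole ring, and the methoxy group and the ring are drawn on the same side of the new double bond.

Geometries from B3LYP-D3(BJ)/def2-SVP; on them electronic energies in the gas phase, barriers from the reactant at its lowest located minimum. Between B3LYP-D3(BJ)/def2-SVP and B3LYP-D3(BJ)/def2-TZVP this step's barrier moves by +2.0 kcal/mol: from 21.8 kcal/mol to 23.8 kcal/mol. That move has a median of +1.0 kcal/mol in its class (117 steps computed alike) and runs from +0.3 kcal/mol to +1.8 kcal/mol in eight of ten: this step lies over the upper end of that span. What to allow for on a next step of this class computed alike: 0.8 kcal/mol around the barrier at B3LYP-D3(BJ)/def2-SVP with the class's median added, as in eight of ten or more of these steps. On this step itself 21.8 kcal/mol with the median added gives 22.8 kcal/mol, 1.0 kcal/mol from the 23.8 kcal/mol at B3LYP-D3(BJ)/def2-TZVP: outside that allowance; taken as it is, the barrier at B3LYP-D3(BJ)/def2-SVP misses that at B3LYP-D3(BJ)/def2-TZVP by 2.0 kcal/mol; this step is one of the 117 steps counted.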